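The bonds at stake in `C[C:6](C)=[C:9](O)/[N:7]=[C:1](\C)N>>C[C:6]1(C)[N:7]2[C:9]1(O)[C:1]2(C)N` are C9-C1, C6-N7, C9-C6 and C1-N7. The steps of one class all share one pattern of changing bonds between the same elements; in this step a carbon-carbon bond forms, a carbon-nitrogen bond forms, a carbon-carbon double bond becomes a single bond and a carbon-nitrogen double bond becomes a single bond; the members are steps that start from one molecule, taken from a public data set and computed anew. The class takes in which changing bonds share an atom and leaves out all else in a structure; in size the members go up to 9 non-hydrogen atoms.

What is the starting molecule? It is an open chain whose four reacting atoms stand in a row: C6, C9, N7, C1. C6 carries two methyl groups and is double-bonded to C9. C9 carries a hydroxyl group and a single bond to N7. N7 is double-bonded to C1, which carries a methyl group and an amino group.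

Which bonds change? C9-C1 forms, joining the carbon with the hydroxyl group to the carbon with the amino group. C6-N7 forms, joining the carbon with the two methyl groups to the nitrogen. C9-C6 drops to a single bond, and C1-N7 drops to a single bond. Two bonds form and none breaks.

What shape do the reacting atoms take at the saddle point? They form a ring of four atoms.

What is new in the product? It holds two three-membered rings, one of C6, N7 and C9, the other of C1, N7 and C9, sharing N7 and C9. N7 now bears three carbons, and C9 bears C6, C1, N7 and the hydroxyl group.

In this class one molecule passes through the saddle point; its barriers here are measured from the minimum at the reactant end of the path, at B3LYP-D3(BJ)/def2-SVP, gas phase, on that level's own geometries and harmonic frequencies. A barrier with zero-point energy is the electronic barrier plus the change in the energy that vibrations retain at absolute zero. -1.6 kcal/mol: that is the correction of this step, whose barrier is 74.8 kcal/mol in electronic energy and 73.2 kcal/mol with zero-point energy. -1.9 kcal/mol is the median correction over 77 of the class's steps, and -2.8 kcal/mol to -0.5 kcal/mol holds four in five of them; the step told here lies inside that range. A margin of 1.4 kcal/mol around the electronic barrier less 1.9 kcal/mol took in at least four in five of these steps: keep it for a further step. On this step the rule predicts 72.9 kcal/mol, the calculation finds 73.2 kcal/mol, 0.3 kcal/mol away, inside the margin.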